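`OC[c:1]1nc[cH:7][n:2][n:9]1.CCOC(=O)C[C:6]#[CH:8]`

This case turns on four bonds: C1-C6 and C7-C8 have to form, and C1-N9 and N2-C7 have to break, in the step drawn as `OC[c:1]1nc[cH:7][n:2][n:9]1.CCOC(=O)C[C:6]#[CH:8]>>CCOC(=O)C[c:6]1[c:1](CO)nc[cH:7][cH:8]1.[N:2]#[N:9]`. Read from the structures, the six-membered ring of `OC[c:1]1nc[cH:7][n:2][n:9]1` holds C1, which carries the hydroxymethyl group, and C7, which carries a hydrogen. Between them on one side lie N9 and N2, bonded to each other; between them on the other side lie a third ring nitrogen and a ring carbon with its hydrogen. The alkyne `[CH:8]#[C:6]CC(=O)OCC` has two carbons to offer: C6, which carries the methylene group of the ethyl ester, and C8, the terminal carbon with its hydrogen. C6 joins C1 and C8 joins C7, so a new six-membered ring closes, the ring of `CCOC(=O)Cc1cccnc1CO`. N9 and N2 leave as `N#N`.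

As drawn, from left to right, this step is a Diels-Alder reaction of a triazine or pyridazine with an alkyne in which dinitrogen leaves in the same kinetic step. From the saddle point the path followed at this level leads down to the aromatic ring and dinitrogen and passes the bicyclic adduct's geometry without stopping at a minimum.

The discussion needs two conventions. Unless something else is named, barriers are counted from the complex of the two partners and given in electronic energy, in the gas phase, at B3LYP-D3(BJ)/def2-SVP. By bond order is meant the Wiberg bond order in the IAO basis, by charge the IAO charge.

With four bonds in play, the first question concerns position: where along the path does the transition state lie? The transition state lies at 17% of the stretch of the path in which the bonds change. The four forming and breaking bonds have made 20% of their change in bond order at the transition state, on average: by that measure (under 40% early, over 60% late) it is early; where it lies on the way, in per cent of the stretch, is another measure. How high does it stand? The climb comes out as a barrier of 28.3 kcal/mol in electronic energy above the complex of the two partners at B3LYP-D3(BJ)/def2-SVP in the gas phase. Beside it stands a barrier of 29.5 kcal/mol in electronic energy above the complex of the two partners at ωB97M-V/def2-TZVP//B3LYP-D3(BJ)/def2-SVP in the gas phase.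

At this saddle point the atoms to look at are C1 and C6, C7 and C8, and then the ring pairs C1 with N9 and N2 with C7. 17% of the way along the stretch of the path in which the bonds change, the electronic energy at B3LYP-D3(BJ)/def2-SVP in the gas phase lies 28.3 kcal/mol above the complex of the two partners; C1-C6 measures 2.31 Å (bond order 0.29), C7-C8 measures 2.06 Å (0.40), C1-N9 measures 1.38 Å (1.24), N2-C7 measures 1.39 Å (1.23).

Do the four bonds change together or one after the other? Along the path C1-C6 changes before C1-N9, and along the path N2-C7 lags behind C7-C8. For the pair in the ring, C1-N9 and N2-C7, the calculation adds that along the path N2-C7 and C1-N9 change together. At what place on the stretch is each bond half changed? C7-C8 is half changed at 28% of the stretch of the path in which the bonds change, and C1-C6 is half changed at 35% of that stretch. N2-C7 is half changed at 65% of that stretch, and C1-N9 is half changed at 67% of that stretch. As for the overall course, the path runs in two stages through a single transition state, with no minimum between them.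

The atoms to watch now are N9 and N2, with C1-N9 and N2-C7 as the bonds that have to break, beside C1-C6 and C7-C8, the bonds that have to form. 75% of the way along the stretch of the path in which the bonds change, the electronic energy at B3LYP-D3(BJ)/def2-SVP in the gas phase lies 26.7 kcal/mol below the complex of the two partners; C1-C6 measures 1.47 Å (bond order 1.11), C7-C8 measures 1.45 Å (1.19), C1-N9 measures 1.82 Å (0.50), N2-C7 measures 1.89 Å (0.46).

The path goes on beyond the point at 75% of that stretch: the energy there is still 63.3 kcal/mol above the minimum at the product end of the path. For the whole step the calculation gives a reaction energy that comes to -90.0 kcal/mol in electronic energy between the minima at the two ends of the path at B3LYP-D3(BJ)/def2-SVP in the gas phase.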